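`C[C:4](=[O:2])/[CH:6]=[C:5](/c1c(F)c(F)c(F)c(F)c1F)[CH3:1]`

Study notes on one step. The pentafluorophenyl ring sits on C5, right beside the methyl carbon C1 that carries H1, and a second methyl group sits on the carbonyl carbon C4. The drawn step: `C[C:4](=[O:2])/[CH:6]=[C:5](/c1c(F)c(F)c(F)c(F)c1F)[CH3:1]>>C/[C:4]([OH:2])=[CH:6]/[C:5](c1c(F)c(F)c(F)c(F)c1F)=[CH2:1]`.

The step drawn here, read from left to right, is a [1,5] sigmatropic shift of hydrogen from a methyl group, cis to the carbonyl group, to the oxygen of an enone or enal, giving a dienol.

On the left stands the enone, with its carbonyl double bond C4-O2 and its carbon-carbon double bond C5-C6. The drawing has the pentafluorophenyl ring trans to the carbonyl carbon across C5-C6. On the right stands the dienol, with the diene running from C1 through C5 and C6 to C4. One bond is new on the product side: H1-O2, which makes O2 a hydroxyl oxygen. One bond is gone: H1-C1, which leaves C1 as a methylene end with two hydrogens. The drawn framework between these two atoms changes at every link. C1-C5 rises to a double bond. C5-C6 drops to a single bond. C6-C4 rises to a double bond. C4-O2 drops to a single bond. At the far end of the diene, C4 now bears the hydroxyl group and the second methyl group, and the drawing has the hydroxyl group cis to C5 across C6-C4. The pentafluorophenyl ring is on C5, an inner carbon of the diene.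

Each reaction energy is the difference between the reactant and the product, each at its lowest located minimum: what the product side has, less what the reactant side has; a single level serves throughout, B3LYP-D3(BJ)/def2-SVP in the gas phase, for geometries and harmonic frequencies too; the class is one in which one molecule becomes another; free energies are for ideal gases at 298.15 K, each species at 1 atm. The electronic reaction energy of this step, 10.6 kcal/mol, becomes 11.5 kcal/mol in free energy: the correction amounts to +0.9 kcal/mol. +0.5 kcal/mol is the entropy term by itself: with the count of molecules unchanged, translation carries over and rotation nearly so; the rest of the correction, +0.4 kcal/mol, is zero-point energy and thermal enthalpy. For the 14,077 computed steps of whatever class in which one molecule becomes another, the largest with 26 non-hydrogen atoms, around a median of 0.0 kcal/mol, four in five of the corrections lie from -1.7 kcal/mol to +2.8 kcal/mol; without a class to go by, the estimate is the electronic reaction energy itself, give or take 2.8 kcal/mol. Narrowed to this class (153 counted steps) the median correction is +1.3 kcal/mol and four in five fall between +0.9 kcal/mol and +1.9 kcal/mol; the step told here stands at the lower end of that range. Knowing the class sharpens the estimate: add 1.3 kcal/mol to the electronic reaction energy of a further step to reach the one in free energy, margin 0.6 kcal/mol, that range's farthest reach from its median; what the margin covers is the correction's spread, not the error of a reaction energy. This step by the coarser rule: 10.6 kcal/mol unchanged, against 11.5 kcal/mol from the calculation, a gap of 0.9 kcal/mol, inside that rule's margin of 2.8 kcal/mol. With the class's median instead, 10.6 kcal/mol plus 1.3 kcal/mol makes 11.9 kcal/mol, 0.4 kcal/mol away from the computed 11.5 kcal/mol, inside the class's margin of 0.6 kcal/mol; the nearer estimate is the class's.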